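Propanoyl member: `CCC(=O)[C@H:7](C)[c:1]1[n:4][o:6][c:3](=O)[o:8]1>>CCC(=O)[C@H:7](C)[N:4]=[C:1]=[O:8].O=[C:3]=[O:6]`

Ethyl member: `CC[C@@H:7](C)[c:1]1[n:4][o:6][c:3](=O)[o:8]1>>CC[C@@H:7](C)[N:4]=[C:1]=[O:8].O=[C:3]=[O:6]`

One class holds both reactions shown: taken from left to right as drawn, either one is a loss of carbon dioxide from a dioxazolone to an isocyanate (the Lossen type).

One group is all that separates the two structures: C7 carries a propanoyl group in the propanoyl member and an ethyl group in the ethyl member. Left-hand side, both members: one molecule, a dioxazolone with a five-membered ring. Going round it: C1, N4, O6, C3, O8, then back to C1, with C7 attached to C1 and a carbonyl oxygen on C3 outside the ring. Right-hand side: two molecules. One is the isocyanate, with C7 attached to N4 and the chain running N4, C1, O8. The other is carbon dioxide, with C3 between O6 and that same carbonyl oxygen. The bond changes are the same in both members. C7-N4 forms. C7-C1 breaks. N4-O6 breaks. C3-O8 breaks. C1-O8 rises to a double bond. O6-C3 rises to a double bond. The changed group stands directly on C7, an atom whose bonds change, which puts it one atom from C1 on the left-hand side and one atom from N4 on the right-hand side.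

One definition serves both members: right-hand side less left-hand side, taken between the separate, relaxed molecules of the two sides; structures are not part of the comparison: reactants and products are those of B3LYP-D3(BJ)/def2-SVP, and so are the harmonic frequencies; only the kind of energy changes; level and medium stay B3LYP-D3(BJ)/def2-SVP and the gas phase; a difference of 1.0 kcal/mol or less is too close to call; above that, the lower reaction energy is the more negative or less positive one; each free energy is that of ideal gases at 1 atm and 298.15 K; where one molecule becomes two, vibration is traded for the free motion of a further molecule, and the entropy so gained puts the reaction energy in free energy below the electronic one.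

In electronic energy the propanoyl member shows a reaction energy of -42.3 kcal/mol, the ethyl member one of -40.4 kcal/mol; the two differ by 1.9 kcal/mol, with the propanoyl member the lower.

In free energy the reaction energy of the propanoyl member is -55.9 kcal/mol and that of the ethyl member -54.6 kcal/mol; the propanoyl member's reaction energy is the lower of the two, by 1.3 kcal/mol.

Subtracting the propanoyl member's reaction energy from the ethyl member's gives the energy of a formal exchange: the ethyl member's reaction forwards, the propanoyl member's backwards.

The propanoyl member's reaction energy shifts by -13.6 kcal/mol between electronic energy and free energy; the ethyl member's shifts by -14.2 kcal/mol; the difference between the two changes by 0.6 kcal/mol, from +1.9 kcal/mol to +1.3 kcal/mol.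

For 269 counted pairs from 190 reactions of the class, the median shift of a reaction energy is 14.1 kcal/mol in size, the median change of a difference 0.3 kcal/mol; eight in ten differences change by 0.6 kcal/mol or less; for the 104 pairs that can be ranked in electronic energy, the ranking in free energy is the same in 93, reversed in none and too close to call in 11; this pair is one of the pairs counted for the class.

If a further pair from the class is to be judged, the difference in electronic energy is kept as the estimate in free energy, with 0.6 kcal/mol either way covering eight cases out of ten; the lower member stays the lower in 93 of 104 pairs that can be ranked; a difference changes by 0.3 kcal/mol in the median, a reaction energy on its own shifts by 14.1 kcal/mol: at least twice as much; the counts compare one setting with the other and give no verdict on the harmonic treatment.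

Held against that rule, this pair's difference changes by 0.6 kcal/mol, within the rule's 0.6 kcal/mol; the propanoyl member stays the lower member, in electronic energy and in free energy.

How often such an estimate holds was counted on some computed cases of the class; for further cases it may hold less often.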